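`[CH3:1][OH:7].CC(C)(Br)[CH:9]=[O:3]>>[CH2:1]=[O:7].CC(C)(Br)[CH2:9][OH:3]`

`[CH3:1][OH:7].CC(C)(c1ccccn1)[CH:9]=[O:3]>>[CH2:1]=[O:7].CC(C)(c1ccccn1)[CH2:9][OH:3]`

Taken from left to right as drawn, the one reaction is an uncatalysed transfer of two hydrogens from an alcohol to a carbonyl group and so is the other.

The bromo member and the 2-pyridyl member have the same methanol on the left-hand side and the same formaldehyde on the right-hand side. In methanol, C1 carries H1 and O7 carries H7; in formaldehyde, C1 has no H1 and O7 has no H7. The other molecule on the left-hand side is an aldehyde in each member, with C9 as the carbonyl carbon and O3 as its oxygen. On the right-hand side it is a primary alcohol, with C9 now a methylene carbon and O3 a hydroxyl oxygen. Two bonds stand on the right-hand side that the left-hand side lacks: H1-C9 and H7-O3. Two are gone: H1-C1 and O7-H7. C1-O7 rises to a double bond, and C9-O3 drops to a single bond.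

The one change of group lies on the carbon bonded to C9. In the bromo member that carbon bears a bromine atom; in the 2-pyridyl member it bears a pyridine ring, joined through the ring carbon next to the ring nitrogen. On both sides the group stands next to C9, on an atom whose drawn bonds stay as they are, and two bonds from O3.

Lower means further towards the negative; at 1.0 kcal/mol or less apart, two reaction energies are too close to call; at neither level is a structure relaxed again: reactants and products stand as optimised at B3LYP-D3(BJ)/def2-SVP; for both members the reaction energy is taken between the separate, relaxed molecules of the two sides, right-hand side less left-hand side; only the level changes; the reaction energies stay electronic and in the gas phase.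

Taken at M06-2X/def2-TZVP, the reaction energy is 1.7 kcal/mol in the bromo member's case and 2.9 kcal/mol in the 2-pyridyl member's; the two differ by 1.2 kcal/mol, with the bromo member the lower.

At ωB97M-V/def2-TZVP the bromo member shows a reaction energy of 1.7 kcal/mol, the 2-pyridyl member one of 2.4 kcal/mol, 0.7 kcal/mol from each other: no lower member is named.

Subtracting the bromo member's reaction energy from the 2-pyridyl member's gives the energy of a formal exchange: the 2-pyridyl member's reaction forwards, the bromo member's backwards.

From M06-2X/def2-TZVP to ωB97M-V/def2-TZVP, 0.0 kcal/mol is the shift of the bromo member's reaction energy and -0.5 kcal/mol that of the 2-pyridyl member's; the difference was +1.2 kcal/mol and becomes +0.7 kcal/mol: a change of 0.5 kcal/mol.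

For this class the count runs over 249 pairs, which draw on 225 reactions: a reaction energy shifts by 0.2 kcal/mol in the median, a difference by 0.2 kcal/mol (sizes only); eight in ten differences change by 0.4 kcal/mol at most; ranking is possible at M06-2X/def2-TZVP for 154 pairs: at ωB97M-V/def2-TZVP the ranking comes out the same in 150, opposite in none, too close to call in 4; this pair is part of that count.

For one more pair from the class, estimate the difference at ωB97M-V/def2-TZVP by the one at M06-2X/def2-TZVP; eight times out of ten the two lie within 0.4 kcal/mol; in 150 of the 154 ranked pairs the lower member stays the same; here the difference is no steadier than a single reaction energy, whose median shift is 0.2 kcal/mol against 0.2 kcal/mol; the counts compare one setting with the other and give no verdict on either level.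

For this pair the rule is off by 0.5 kcal/mol, a miss outside the 0.4 kcal/mol that covers eight pairs in ten; and a ranking is possible at M06-2X/def2-TZVP (the bromo member lower) but not at ωB97M-V/def2-TZVP.

How often such an estimate holds was counted on some computed cases of the class; for further cases it may hold less often.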